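The bonds to be made and broken are read from the drawn reaction: `C/[N+:6]([CH2-:1])=[CH:8]/[C:3](C)=O.c1ccc([C:7]#[CH:9])nc1>>C[N:6]1[CH2:1][C:7](c2ccccn2)=[CH:9][C@@H:8]1[C:3](C)=O`. The step drawn here, read from left to right, is a 1,3-dipolar cycloaddition of an azomethine ylide to an alkyne.

Two bonds form, C8-C9 and C1-C7, and no bond breaks outright. The ylide `[CH2-:1]/[N+:6](C)=[CH:8]\[C:3](C)=O` has its reacting atoms in the chain C1, N6, C8. C1 is a methylene end with the formal negative charge. N6 has the formal positive charge and a methyl group, and it is double-bonded to C8. C8 bears one hydrogen and an acetyl group, attached through the carbonyl carbon C3. The alkyne `[CH:9]#[C:7]c1ccccn1` is a pyridine ring with a two-carbon arm on the ring carbon next to the ring nitrogen. C7 is the inner carbon of that arm, joined directly to the pyridine ring, and C9 is the end carbon, with one hydrogen.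

The product `C[C:3](=O)[C@H:8]1[CH:9]=[C:7](c2ccccn2)[CH2:1][N:6]1C` is one neutral molecule with a ring of five atoms: N6, C1, C7, C9 and C8. C9-C7 drops from a triple to a double bond inside this ring, with the pyridine ring on C7. The carbon-nitrogen double bond of the ylide is a single bond in the product, and the formal charges on C1 and N6 are gone. C8 is now bonded to N6, C9, C3 and a hydrogen, and it is a stereocentre, drawn as one configuration.

The geometries come from B3LYP-D3(BJ)/def2-SVP and stay the same at both levels; all energies are electronic energies in the gas phase; by reaction energy is meant the difference between the separate, relaxed molecules of the two sides. From B3LYP-D3(BJ)/def2-SVP to ωB97M-V/def2-TZVP this step's reaction energy goes from -72.6 kcal/mol to -75.0 kcal/mol: the reaction energy shifts by -2.4 kcal/mol. In this class, with 482 steps counted, the median shift is -3.8 kcal/mol and eight of ten fall between -5.5 kcal/mol and -1.4 kcal/mol; this step is among those counted and lies inside that span. As to a further step of the class, take 3.8 kcal/mol off its reaction energy at B3LYP-D3(BJ)/def2-SVP to estimate the one at ωB97M-V/def2-TZVP, usually to within 2.4 kcal/mol, that span's farthest reach from its median; it is the shift's spread that the margin measures: how near either level comes to the true value is another matter. Worked on this step, -72.6 kcal/mol less 3.8 kcal/mol makes -76.4 kcal/mol; at ωB97M-V/def2-TZVP the calculation gives -75.0 kcal/mol, 1.4 kcal/mol away, inside the margin.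

How often such an estimate holds was counted on some computed cases of the class; for further cases it may hold less often.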